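Look at this structure: `[c:2]1([c:10](-[c:8]2[c:1](cc(c[c:9]2[F:7])F)[F:4])[c:6](nc2nccnc21)[O:5]C)N[C@@H:3](C(C)C)C`

Start at the branched end, where two methyl groups sit on one carbon. That carbon is bonded to the carbon that carries H3 and another methyl group, and from there an amine nitrogen leads you to C2. C2 belongs to a six-membered ring with one ring nitrogen, and this ring is fused to a second six-membered ring with two nitrogens. Step from C2 to its neighbour C10, and you reach the bond that matters, C10-C8, which leads out to a fluorinated phenyl ring. What happens here is a rotation about the bond between two aromatic rings, through the flat form. What stands beside that bond? Around C10-C8, C9 bears a fluorine, C1 bears a fluorine, C6 bears a methoxy group and C2 bears a nitrogen substituent. Where will your numbers come from? A neural network potential named OrbMol v2 yielded the energies and structures.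

The forecaster saw only the drawing and the motion, and began by picturing the rings near a right angle, with the fluorines pushing against the methoxy oxygen and the amine adding its crowding. A weak contact between the amine hydrogen and a fluorine seemed likely to tilt them a little off square. The methoxy methyl was pictured lying toward the neighbouring ring nitrogen, leaving only the oxygen to meet a passing fluorine, while the amine offered its hydrogen and turned its branched chain toward the fused ring. In the flat form, the forecaster reasoned, the fluorine on C1 had to squeeze past the oxygen on C6 in a purely repulsive contact, whereas the fluorine on C9 passed the amine with some relief from attraction to its hydrogen. Fluorine is small and both rings can bend and splay their bonds, so the barrier was judged moderate, below that of compounds with four larger groups around the bond. The conjugation gained near the flat form seemed too weak to count for much.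

Now open the calculation. How does the turn run? Before the turn the angle between the two ring planes is about 70°, at the saddle point 5°, after the turn about 70°. How did the opening angle of the forecast fare? The guess for the twist at the start, 75°, lay about 5° too wide. Which atoms meet? At the saddle point C6 faces C1 and C2 faces C9. At the transition state the dihedral angle C6-C10-C8-C9 comes to -178°. How tight does it get? Where C6 passes C1, the nearest approach is O5···F4 at 2.41 Å. And on the far side? Where C2 passes C9, H3···F7 closes to 2.38 Å at the transition state. Does the frame give way? The angle C6-C10-C8 passes from 118° through 122° in the transition structure to 118°. What about the bond itself? C10-C8 is 1.48 Å at all three points. What stands behind these geometries? The potential imitates ωB97M-V with def2-TZVPD.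

Now take the energies. Values are gas-phase electronic energy, measured from the first minimum. End minus start is 0.0 kcal/mol, too little to call one the lower. The turn has to cross a 29.3 kcal/mol barrier. The path started from a single initial conformer. And the blind forecast? The guess of 17.0 kcal/mol for the barrier proved 12.3 kcal/mol too low. The passage with C6 facing C9 was not computed.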